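`C[N+:7]([C-:8](c1ccccc1F)[CH:1]=[CH2:9])=[CH2:3]>>C[N:7]1[C:8](c2ccccc2F)=[CH:1][CH2:9][CH2:3]1`

`C[N+:7]([C-:8](c1cccc(C#N)c1)[CH:1]=[CH2:9])=[CH2:3]>>C[N:7]1[C:8](c2cccc(C#N)c2)=[CH:1][CH2:9][CH2:3]1`

The two reactions shown share their class: either one, taken from left to right as drawn, is a 1,5-electrocyclisation of a C-vinyl azomethine ylide.

The single change between the two structures is the aryl ring on C8: a 2-fluorophenyl group in the 2-fluorophenyl member, a 3-cyanophenyl group in the 3-cyanophenyl member. In the 2-fluorophenyl member the fluorine stands on the ring carbon next to the one bonded to C8. In the 3-cyanophenyl member the cyano group stands one ring carbon on from that position. The left-hand side of each reaction is an open chain with two formal charges: N7 is positive and has a double bond to the methylene carbon C3, while C8 is negative and is bonded to N7 and C1. C1 has a double bond to the methylene end C9. The right-hand side of each reaction is a neutral five-membered ring with one nitrogen in it. The new bond on that side is C3-C9, which forms and closes the ring. N7-C3 drops to a single bond, C1-C9 drops to a single bond, and C8-C1 rises to a double bond. On each side the aryl ring sits on C8, an atom whose bonds change, and the fluorine and the cyano group sit further off, out on that ring.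

Two reaction energies within 1.0 kcal/mol of each other are too close to call; otherwise the more negative one is named as the lower; either member's reaction energy is a difference between the reactant and the product, each at its lowest located minimum: right-hand side less left-hand side; reactants and products keep their gas-phase structures, and the solvent model is applied to these in a single-point calculation; the reaction energies compared are electronic ones, from the single level B3LYP-D3(BJ)/def2-SVP.

The 2-fluorophenyl member has a reaction energy of -36.6 kcal/mol in the gas phase, the 3-cyanophenyl member one of -37.9 kcal/mol, so that the 3-cyanophenyl member lies 1.3 kcal/mol lower.

The 2-fluorophenyl member's reaction energy in a conductor-like polarizable continuum model of toluene amounts to -36.1 kcal/mol, the 3-cyanophenyl member's to -37.0 kcal/mol: too close to call, the difference being 0.9 kcal/mol.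

The 3-cyanophenyl member's reaction energy less the 2-fluorophenyl member's equals the energy of an exchange on paper, in which the 3-cyanophenyl member's reaction runs forwards and the 2-fluorophenyl member's backwards.

The 2-fluorophenyl member's reaction energy shifts by +0.5 kcal/mol between the gas phase and the conductor-like model of toluene; the 3-cyanophenyl member's shifts by +0.9 kcal/mol; that takes the difference from -1.3 kcal/mol to -0.9 kcal/mol: a change of 0.4 kcal/mol.

Within the class (122 counted pairs from 78 reactions), a reaction energy shifts by 0.9 kcal/mol in the median, a difference by 0.4 kcal/mol (sizes only); eight in ten differences change by 0.7 kcal/mol at most; ranking is possible in the gas phase for 107 pairs: in the conductor-like model of toluene the ranking comes out the same in 100, opposite in none, too close to call in 7; this pair was itself counted.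

On a further pair from this class, no correction is applied: the difference in the gas phase is taken over in the conductor-like model of toluene, and eight times out of ten that misses by 0.7 kcal/mol or less; of the 107 ranked pairs the ranking survives in 100; single reaction energies are shifted at least twice as much, 0.9 kcal/mol against 0.4 kcal/mol in the median; the counts compare one setting with the other and give no verdict on the continuum model.

Carried over unchanged, this pair's difference would be off by 0.4 kcal/mol, within the 0.7 kcal/mol allowed; the 3-cyanophenyl member lies lower in the gas phase, while in the conductor-like model of toluene no lower member can be named.

How often such an estimate holds was counted on some computed cases of the class; for further cases it may hold less often.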